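The step as drawn: `C1CC1[N+:6](=[CH2:8])[O-:3].CC/[CH:4]=[CH:1]/C=O>>CC[C@H:4]1[O:3][N:6](C2CC2)[CH2:8][C@@H:1]1C=O`. As drawn, from left to right, this step is a 1,3-dipolar cycloaddition of a nitrone to an alkene. In the nitrone, N6 carries a cyclopropyl group and a formal positive charge, O3 carries a formal negative charge, and C8 is a methylene end, double-bonded to N6. The alkene is drawn trans, with an ethyl group on C4 and a formyl group on C1, and each of these two carbons also bears one hydrogen. Two bonds form: C8-C1 joins the methylene end to the carbon bearing the formyl group, and O3-C4 joins the oxygen to the carbon bearing the ethyl group. C8-N6 drops to a single bond, and C1-C4 drops to a single bond. The product is a neutral five-membered ring of O3, N6, C8, C1 and C4, with no formal charge on N6 or O3, and C1 and C4 are drawn as stereocentres. The transition state is endo, with the formyl group as the reference group, and s-trans at the carbonyl on C1. The level is B3LYP-D3(BJ)/def2-SVP throughout, and the kind of energy is electronic; no structure was relaxed in a solvent model: each such model acts on the gas-phase geometries as they are; as its zero a barrier has the separated molecules. The barrier of this step is 7.0 kcal/mol in the gas phase, 9.3 kcal/mol in a conductor-like polarizable continuum model of acetonitrile: a change of +2.3 kcal/mol. Across the 489 steps counted in this class, eight of ten shifts lie from +1.6 kcal/mol to +4.4 kcal/mol, around a median of +3.0 kcal/mol; this step is one of the counted; it lies within that span. When a further step of the class is taken up, the class's rule gives that step's barrier in the conductor-like model of acetonitrile as the one in the gas phase plus 3.0 kcal/mol, plus or minus 1.4 kcal/mol (so far does the span reach from its median); the margin is on the shift alone, not on how true the continuum model is. Taking this step as the case, 7.0 kcal/mol plus 3.0 kcal/mol is 10.0 kcal/mol; in the conductor-like model of acetonitrile the calculation finds 9.3 kcal/mol; the gap, 0.7 kcal/mol, lies inside the margin; with nothing added the gap would be 2.3 kcal/mol.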